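Which bonds have to be made and broken in `c1(cc(ccc1)[C:8]#[CH:6])Nc1c2cc([nH]c2ncn1)C(=O)c1[nH]c2ccccc2c1.C1CCC([N:3]=[N+:2]=[N-:9])CC1>>c1c(Nc2c3cc([nH]c3ncn2)C(=O)c2[nH]c3ccccc3c2)cc(-[c:8]2[n:3](C3CCCCC3)[n:2][n:9][cH:6]2)cc1`? C6-N9 and C8-N3 form. No atom leaves either partner, and C6-C8, N3-N2 and N2-N9 are present on both sides of the arrow. The reactant has C6-C8 drawn as a triple bond, and in the product it is a link of the new ring. Read left to right, the step is a cycloaddition of an azide to a terminal alkyne that gives the 1,5-triazole.

Which groups sit on the reacting atoms? C6 carries its hydrogen and nothing else. C8 carries a benzene ring, which bears at its meta position the amino link to the rest of the substrate. N3 carries the cyclohexyl ring, N2 is the central nitrogen of the azide, and N9 is its terminal nitrogen, with no substituent. The new bond C8-N3 joins the two atoms that bear these rings. The two substituents therefore stand on neighbouring atoms of the product's new ring, and that ring has five members.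

Which links of the two chains become ring bonds? C6-C8 comes from the alkyne, while N3-N2 and N2-N9 come from the azide. Read around the product's new ring, the atoms stand as C8, C6, N9, N2 and N3, and N3 is bonded back to C8. The coordinates and energies were obtained with a neural network potential, OrbMol v2. The potential approximates ωB97M-V with def2-TZVPD. Energies and geometries both carry a correction from a small network trained on related steps at the potential's target DFT level.

How long are the two forming bonds at the saddle point, and does one of them stand closer than the other? C6-N9 at the saddle point, 2.12 Å, and C8-N3, 2.14 Å, are about the same. In the product, the same bonds show C6-N9 of length 1.36 Å at the path's product end and a C8-N3 distance of 1.36 Å at the path's product end.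

How high is the barrier, and what is the energy of the whole step? For the energies, the measure is gas-phase electronic energy, from the complex of both partners. The step faces a 23.0 kcal/mol barrier. For the whole step the computation yields a reaction energy of -68.7 kcal/mol from start to end of the path. A single conformer and arrangement of the partners was followed, and a lower one is not ruled out.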